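`C[C:7]([CH:4]=[CH2:3])=[CH2:2].CC(=O)OC[CH:8]=[O:6]`

Question: across five dienes that differ in the group on C7, how high is the barrier to ring closure with one and the same aldehyde, and which other quantity goes along with that barrier?

Start with the structures. In the methyl member the diene is `C[C:7]([CH:4]=[CH2:3])=[CH2:2]` and the aldehyde is `CC(=O)OC[CH:8]=[O:6]`. C7 bears the varied group and is bonded to C2 and C4, while C2 and C3 are the two methylene ends of the diene. On the aldehyde, C8 bears the acetoxymethyl group and a double bond to O6. The reaction of this member is `C[C:7]([CH:4]=[CH2:3])=[CH2:2].CC(=O)OC[CH:8]=[O:6]>>CC(=O)OC[C@H:8]1[CH2:3][CH:4]=[C:7](C)[CH2:2][O:6]1`. C3-C8 forms and C2-O6 forms, in all five members, and the reacting atoms make a ring of six atoms at the transition state. As drawn, C4-C7 rises to a double bond, and C3-C4, C7-C2 and C8-O6 each drop to a single bond.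

The members differ at one spot. The group on C7 is methyl in `[CH2:3]=[CH:4][C:7](=[CH2:2])C`, methoxy in `[CH2:3]=[CH:4][C:7](=[CH2:2])OC`, formyl in `[CH2:3]=[CH:4][C:7](=[CH2:2])C=O`, bromo in `[CH2:3]=[CH:4][C:7](=[CH2:2])Br` and chloro in `[CH2:3]=[CH:4][C:7](=[CH2:2])Cl`. C7 is bonded directly to C2, the end that takes up O6, and reaches C3, the end that takes up C8, through C4. The methyl and formyl groups are attached through carbon, the methoxy group through oxygen, and the other two members carry a halogen.

From the structures one would expect the electron-richness of the diene to govern the barrier, with an electron-poor aldehyde as its partner. Donors on the diene should lower the barrier and acceptors should raise it. The forecaster judged that methoxy would be the strongest donor and would give the lowest barrier. The methyl group should come next as a weak donor with no inductive penalty. The forecaster reasoned that the halogens would follow because their inductive pull at C7 would be felt at C2 as oxygen approaches. The forecaster thought that bromo would sit below chloro, with bromine taken as the less electronegative of the two. The formyl group should drain the diene and should give the highest barrier of the five.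

Now the calculation. For all that comes, unless the sentence names something else, read every energy as electronic energy at ωB97M-V/def2-TZVP on geometries from B3LYP-D3(BJ)/def2-SVP in the gas phase and every barrier as measured from the separated molecules. Each member's transition state is the exo one; the endo paths are not compared here. The blind forecast that the barriers would rise in the order the methoxy member, the methyl member, the bromo member, the chloro member and the formyl member does not hold: in rising order of the barrier in electronic energy above the separated molecules at ωB97M-V/def2-TZVP//B3LYP-D3(BJ)/def2-SVP in the gas phase: the formyl member, 22.1 kcal/mol; the bromo member, 26.1 kcal/mol, and the chloro member, 26.5 kcal/mol, and the methyl member, 26.8 kcal/mol, about the same; the methoxy member, 29.8 kcal/mol. Across the five members the calculation gives a range of 7.7 kcal/mol between the lowest and the highest value of the barrier in electronic energy above the separated molecules at ωB97M-V/def2-TZVP//B3LYP-D3(BJ)/def2-SVP in the gas phase in the series.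

The quantity to set beside the barriers at this point is the energy of the whole reaction: in rising order of the reaction energy in electronic energy between the separate, relaxed molecules of the two sides at ωB97M-V/def2-TZVP//B3LYP-D3(BJ)/def2-SVP in the gas phase: the formyl member, -32.3 kcal/mol; the bromo member, -28.9 kcal/mol, and the chloro member, -28.6 kcal/mol, and the methyl member, -28.6 kcal/mol, about the same; the methoxy member, -27.4 kcal/mol. Does the reaction energy go along with the barrier here?

Among the five members, in every pair that differs in both, the lower barrier in electronic energy above the separated molecules at ωB97M-V/def2-TZVP//B3LYP-D3(BJ)/def2-SVP in the gas phase goes with the lower reaction energy between the separate, relaxed molecules of the two sides.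

Next in line is the distance C3-C8 at the transition state. Across the optimised structures, in rising order of the length of C3-C8 at the transition state: the methoxy member, 1.97 Å; the chloro member, 2.04 Å, and the methyl member, 2.04 Å, and the bromo member, 2.05 Å, about the same; the formyl member, 2.15 Å. Does this distance go along with the barrier here?

Among the five members, in every pair that differs in both, the lower barrier in electronic energy above the separated molecules at ωB97M-V/def2-TZVP//B3LYP-D3(BJ)/def2-SVP in the gas phase goes with the longer C3-C8 distance at the transition state.

The other new bond, C2-O6, comes next. The optimised structures have C2-O6 at 2.08 Å at the transition state of the methoxy member, C2-O6 at 2.06 Å at the transition state of the methyl member and C2-O6 at 2.03 Å at the transition state of the chloro member. Beside these stand C2-O6 at 2.02 Å at the transition state of the bromo member and C2-O6 at 1.96 Å at the transition state of the formyl member.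

For the remaining quantities, bond orders are Wiberg bond orders in the IAO basis and charges are IAO charges, at B3LYP-D3(BJ)/def2-SVP. C2-O6 and C3-C8 are about equally far along at the transition state of the formyl member. Over the series, the transition state is central in all five members.

The aldehyde atoms carry charge at the saddle point. At O6 the computed structures have a charge of -0.45 e on O6 at the transition state of the methoxy member and a charge of -0.42 e on O6 at the transition state of the formyl member. On the carbon of the same unit stand a charge of 0.13 e on C8 at the transition state of the methoxy member and a charge of 0.16 e on C8 at the transition state of the formyl member.

On the diene side, the atom to read is C2: in rising order of the charge on C2 at the transition state: the methoxy member, -0.20 e; the chloro member, -0.14 e, and the methyl member, -0.14 e, and the bromo member, -0.13 e, about the same; the formyl member, -0.10 e. Does the charge on C2 at the transition state go along with the barrier here?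

Among the five members, in every pair that differs in both, the lower barrier in electronic energy above the separated molecules at ωB97M-V/def2-TZVP//B3LYP-D3(BJ)/def2-SVP in the gas phase goes with the less negative charge on C2 at the transition state.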